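How high is the barrier for this step? I start with the drawing.

`N#Cc1ccc(C[C:1](c2nn3c(c2Cl)CCCC3)=[O:4])nc1.[RuH:3]<-1<-2<-3<-4<-56(<-[NH2:6]CC[N]6S(=O)(=O)C)<-[cH]6[cH]5[cH]1[cH]4[cH]3[cH]26>>N#Cc1ccc(C[C@@H:1](c2nn3c(c2Cl)CCCC3)[OH:4])nc1.[Ru:3]<-1<-2<-3<-4<-56([N](S(=O)(=O)C)CC[NH:6]6)<-[cH]6[cH]1[cH]5[cH]2[cH]4[cH]36`

What happens here is a transfer of two hydrogens, one from ruthenium and one from nitrogen, to a carbonyl group.

I take the organic partner first. It is a ketone, with O4 on C1. C1 also carries a pyrazole ring, which bears a chlorine and is fused to a saturated six-membered ring. Its other neighbour is a methylene group that leads to a pyridine with a nitrile on it.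

Energies and coordinates were produced by OrbMol v2 (a neural network potential).

Now the metal partner. In the starting complex Ru3 bears benzene and a mesylated ethylenediamine. The two nitrogens of that ligand share a five-membered ring with Ru3. H3 sits on the metal itself, and H6 sits on N6. As the drawing has it, C1-H3 and O4-H6 form while Ru3-H3 and N6-H6 break. In the end form C1 is a stereocentre carrying a hydroxyl group.

The drawing leaves me with questions. Do the partners meet before anything moves? The two drawn molecules lie together as a single complex at the start and at the end. What shapes can I quote? No bond lengths are given for the start and the end, as too few were checked. Where are the moving hydrogens at the saddle point? The hydride still bridges metal and carbon at the transition state, nearer to carbon, while the proton is on the move.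

I take the hydride first. C1-H3 is 1.19 Å at the transition state, and Ru3-H3 is 1.91 Å in the transition structure. Then I take the proton. O4-H6 is 1.32 Å at the transition state, and at the saddle point N6-H6 measures 1.18 Å. The carbonyl bond and the metal's nitrogen come next. O4-C1 reads 1.33 Å in the transition state, and at the saddle point Ru3-N6 is 2.09 Å. Last I read the angles along both moving hydrogens. At the transition state the angle Ru3-H3-C1 comes to 144°, and the angle N6-H6-O4 is 166° at the transition state.

Is there a stop along the way? The path runs through to the alcohol, and it is less sure that no ion pair, with the hydride alone moved, lies on the way behind a saddle point of its own.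

OrbMol v2 approximates ωB97M-V/def2-TZVPD, and a small network taught at that level on similar steps corrected its electronic energies.

Electronic energies include no zero-point energy, and a hydrogen moves in this step.

The scale is gas-phase electronic energy, from the first minimum.

The step takes a climb of 13.5 kcal/mol to the saddle point.

The barrier starts from a single conformer and arrangement of the partners, and a lower one may exist.

The end lies 2.3 kcal/mol above the start.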